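I start with the drawing: `C[N:5]=[N+:9]=[N-:7].c1cncc(C[C:8]#[CH:1])c1>>C[n:5]1[n:9][n:7][c:8](Cc2cccnc2)[cH:1]1`. N5 carries a methyl group. N9 sits in the middle of the azide, and N7 is its free end. C1 is the alkyne end and carries a hydrogen. C8 carries a methylene group, and that methylene joins the pyridine ring.

As drawn, from left to right, this step is a 1,3-dipolar cycloaddition of an azide to an alkyne.

I commit to the new bonds. N5-C1 forms and N7-C8 forms. The reacting atoms make a ring of five atoms at the transition state. The product is a ring of five atoms with the methyl group on N5 and the methylene on C8. C1 keeps its hydrogen.

How high is the climb, and how far down does the step end? I begin with what the structures alone suggested to a forecaster. The forecaster reasoned that the methylene would insulate the pyridine ring from the triple bond. It reasoned that no strong donor or acceptor would be conjugated with either partner. The forecaster concluded that the frontier orbital gap would be large in both directions. The forecaster expected a barrier typical of an uncatalysed thermal reaction. For the end of the path, the forecaster reasoned that the step would run strongly downhill because the triple bond and the high-energy azide would be consumed and two new sigma bonds and a heterocyclic ring would form.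

Now I need a number. Unless something else is named, an energy here is an electronic energy at ωB97M-V/def2-TZVP on geometries from B3LYP-D3(BJ)/def2-SVP in the gas phase and a barrier is counted from the separated molecules. The calculation gives a barrier of 19.8 kcal/mol in electronic energy above the separated molecules at ωB97M-V/def2-TZVP//B3LYP-D3(BJ)/def2-SVP in the gas phase. The blind forecast of 25.5 kcal/mol for the barrier in electronic energy above the separated molecules at ωB97M-V/def2-TZVP//B3LYP-D3(BJ)/def2-SVP in the gas phase turned out 5.7 kcal/mol too high.

What happens with the same geometries at other levels? The barrier in electronic energy above the separated molecules in the gas phase, always with the saddle point and the minima on both sides as optimised at B3LYP-D3(BJ)/def2-SVP, comes to 14.3 kcal/mol at B3LYP-D3(BJ)/def2-SVP, 17.1 kcal/mol at PBE0-D3(BJ)/def2-TZVP, 18.1 kcal/mol at ωB97X-D/def2-SVP, 21.9 kcal/mol at ωB97X-D/def2-TZVP and 19.8 kcal/mol at ωB97M-V/def2-TZVP. I take the shifts one at a time. In electronic energy in the gas phase, the change from B3LYP-D3(BJ)/def2-SVP to PBE0-D3(BJ)/def2-TZVP//B3LYP-D3(BJ)/def2-SVP raises the barrier, counted from the separated molecules, by 2.8 kcal/mol. Next, in electronic energy in the gas phase, the change from B3LYP-D3(BJ)/def2-SVP to ωB97X-D/def2-SVP//B3LYP-D3(BJ)/def2-SVP raises the barrier, counted from the separated molecules, by 3.8 kcal/mol. Then, in electronic energy in the gas phase, the change from B3LYP-D3(BJ)/def2-SVP to ωB97X-D/def2-TZVP//B3LYP-D3(BJ)/def2-SVP raises the barrier, counted from the separated molecules, by 7.6 kcal/mol.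

Where does the step lead? The path closes on a reaction energy of -73.1 kcal/mol in electronic energy between the minima at the two ends of the path at ωB97M-V/def2-TZVP//B3LYP-D3(BJ)/def2-SVP in the gas phase. I also find a reaction energy of -71.5 kcal/mol in electronic energy between the minima at the two ends of the path at B3LYP-D3(BJ)/def2-SVP in the gas phase. Next stands a reaction energy of -76.4 kcal/mol in electronic energy between the separate, relaxed molecules of the two sides at ωB97M-V/def2-TZVP//B3LYP-D3(BJ)/def2-SVP in the gas phase. The blind forecast of -62.0 kcal/mol for the reaction energy in electronic energy between the separate, relaxed molecules of the two sides at ωB97M-V/def2-TZVP//B3LYP-D3(BJ)/def2-SVP in the gas phase turned out 14.4 kcal/mol too high.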